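The bonds to be made and broken are read from the labelled atoms of `C=C[C:1]#[N+:8][O-:7].N#CC[N:9]=[CH2:2]>>C=C[C:1]1=[N:8][O:7][CH2:2][N:9]1CC#N`. The step drawn here, read from left to right, is a 1,3-dipolar cycloaddition of a nitrile oxide to an imine. Two bonds form: C1-N9 and O7-C2. C1-N8 drops to a double bond, and N9-C2 drops to a single bond. The nitrile oxide `C=C[C:1]#[N+:8][O-:7]` has C1 as its carbon end, with a triple bond to N8 and a vinyl group as its one substituent. N8 bears a formal positive charge and is bonded to O7, which bears a formal negative charge. The imine `[CH2:2]=[N:9]CC#N` has a methylene end at C2, with two hydrogens and a double bond to N9. N9 carries a cyanomethyl group as its substituent. In the product `C=C[C:1]1=[N:8][O:7][CH2:2][N:9]1CC#N`, N8 and O7 carry no formal charge, and C1 bears the vinyl group beside its double bond to N8. The ring of this product has five members, running C1, N8, O7, C2, N9 and back to C1. Barriers are heights above the separated molecules; one level serves throughout, B3LYP-D3(BJ)/def2-SVP, and the energies are electronic; every structure stays as optimised in the gas phase; a solvent model changes the energy alone. This step's barrier stands at 6.7 kcal/mol in the gas phase and at 7.5 kcal/mol in a conductor-like polarizable continuum model of toluene: a change of +0.8 kcal/mol. Taking the 73 counted steps of the class together, the median shift of the barrier is +1.1 kcal/mol; eight of ten lie between +0.4 kcal/mol and +1.7 kcal/mol; this step is one of the counted; it lies within that span. As for a further step of this class, the estimate of the barrier in the conductor-like model of toluene is the value in the gas phase plus 1.1 kcal/mol; the margin that goes with the estimate is 0.7 kcal/mol (so far does the span reach from its median); the margin speaks of the shift alone and leaves open whether the continuum model is right; the margin of this class is larger than half of its median shift (0.7 kcal/mol against 1.1 kcal/mol): in eight of ten counted steps the barrier shifts the same way, by +0.4 kcal/mol at one end and +1.7 kcal/mol at the other. This step's barrier by the rule is 6.7 kcal/mol plus 1.1 kcal/mol, which is 7.8 kcal/mol, while the conductor-like model of toluene gives 7.5 kcal/mol; the two lie 0.3 kcal/mol apart, inside the margin; had nothing been added, 0.8 kcal/mol would lie between the two.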